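Note to self: start with the groups at the reacting atoms in `C[C:9]([CH:7]=[CH2:6])=[CH2:8].N#C[C:3]#[C:5]C#N>>C[C:9]1=[CH:7][CH2:6][C:3](C#N)=[C:5](C#N)[CH2:8]1`. The step drawn here, read from left to right, is a Diels-Alder reaction with an alkyne as the dienophile. The diene is `C[C:9]([CH:7]=[CH2:6])=[CH2:8]`, with a methyl group on C9 and one hydrogen on C7, its two inner carbons. C6 and C8 are its methylene ends. The alkyne is `N#C[C:3]#[C:5]C#N`: C3 and C5 are joined by a triple bond, and each carries one cyano group and no hydrogen. The product `C[C:9]1=[CH:7][CH2:6][C:3](C#N)=[C:5](C#N)[CH2:8]1` is a six-membered ring, with C9, C7, C6, C3, C5 and C8 in that order around it. Two bonds form: C6-C3 and C8-C5. Each joins a methylene end of the diene to an alkyne carbon. C3 and C5 carry the same group, so pairing C6 with C3 or with C5 gives one and the same product as drawn. C6-C7 drops to a single bond, and C9-C8 drops to a single bond. C7-C9 rises to a double bond, which has the methyl group at C9 and the hydrogen at C7. C3-C5, triple in the alkyne, is a double bond in the product, with a cyano group at each end. Each reaction energy is taken between the separate, relaxed molecules of the two sides; the geometries come from B3LYP-D3(BJ)/def2-SVP and stay the same at both levels; electronic energies in the gas phase are used throughout. This step's reaction energy is -68.5 kcal/mol at B3LYP-D3(BJ)/def2-SVP and -63.1 kcal/mol at B3LYP-D3(BJ)/def2-TZVP: a shift of +5.4 kcal/mol. For this class (121 counted steps), the shift has a median of +5.7 kcal/mol, eight of ten from +4.9 kcal/mol to +8.3 kcal/mol; this step, one of those counted, lies inside that span. For a further step of this class, its reaction energy at B3LYP-D3(BJ)/def2-SVP plus 5.7 kcal/mol stands for the one at B3LYP-D3(BJ)/def2-TZVP, give or take 2.6 kcal/mol (how far the span above reaches from its median); it is the shift's spread that the margin measures: how near either level comes to the true value is another matter. For this step the rule yields -68.5 kcal/mol plus 5.7 kcal/mol, that is -62.8 kcal/mol, against -63.1 kcal/mol at B3LYP-D3(BJ)/def2-TZVP; 0.3 kcal/mol apart, inside the margin.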